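The question: which bonds change in the step `N#Cc1cccc([C@@:8]23[CH:4]=[CH:2][C@@H:5]([CH:10]=[CH:1]2)[CH2:6][CH2:3]3)c1>>N#Cc1cccc(-[c:8]2[cH:4][cH:2][cH:5][cH:10][cH:1]2)c1.[CH2:6]=[CH2:3]`, and what does the calculation find for this step and for its class?

The step drawn here, read from left to right, is a retro-Diels-Alder loss of an alkene from a bicyclooctadiene to an arene.

C8-C3 and C5-C6 are the two bonds that have to break, and no bond has to be made between atoms that stand apart in the reactant. The reactant is a bicyclic hydrocarbon with a cyano-bearing aryl group, and C8 and C5 are its two bridgeheads. Three bridges join them: C4 and C2 in the first, C1 and C10 in the second, C3 and C6 in the third. C4-C2 and C10-C1 are drawn as double bonds, and C6-C3 is drawn as a single bond between two methylene carbons. C8 carries no hydrogen; its fourth bond goes to a phenyl ring with a cyano group meta to that bond. C5, C4, C2, C10 and C1 carry one hydrogen each.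

The product side holds two separate molecules. One is ethene, built from C6 and C3, and C6-C3 rises to a double bond. The other is a biphenyl with the cyano group meta to the link between its rings. C8, C4, C2, C5, C10 and C1 make up the unsubstituted ring of that biphenyl, with C8 as the linking carbon. C8-C4, C8-C1, C2-C5 and C5-C10 gain double-bond character there, and C4-C2 and C10-C1 are now drawn as ring bonds of the arene.

The geometries come from B3LYP-D3(BJ)/def2-SVP and stay the same at both levels; the comparison is of electronic energies in the gas phase; each reaction energy is taken between the separate, relaxed molecules of the two sides.

For this step the calculation gives a reaction energy of -5.0 kcal/mol at M06-2X/def2-TZVP and of -1.5 kcal/mol at ωB97M-V/def2-TZVP: the reaction energy shifts by +3.5 kcal/mol.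

Over 149 counted steps of this class, the same change of level shifts the reaction energy by +3.3 kcal/mol in the median, by +2.9 kcal/mol to +3.8 kcal/mol in eight of ten; this step is among those counted and lies inside that span.

Given a further step of the class, the reaction energy at ωB97M-V/def2-TZVP is estimated as the one at M06-2X/def2-TZVP plus 3.3 kcal/mol, give or take 0.5 kcal/mol, as far as that span reaches from the median; it is the shift's spread that the margin measures: how near either level comes to the true value is another matter.

This step by the rule: -5.0 kcal/mol plus 3.3 kcal/mol comes to -1.7 kcal/mol; the value computed at ωB97M-V/def2-TZVP is -1.5 kcal/mol, a gap of 0.2 kcal/mol, inside the margin.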